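I start with what is drawn. The reactant is `FC(F)(F)Oc1c[cH:2][cH:9][cH:10][c:6]1[O:8][CH2:1][CH:3]=[CH2:4]`. A benzene ring carries two oxygen substituents on neighbouring carbons. One is the trifluoromethoxy group. The other is O8, bonded to ring carbon C6 and to the allyl chain C1, C3, C4. C1 is the methylene on oxygen, C3 the middle carbon, C4 the terminal methylene. On the other side of C6 sits C10, a ring carbon with a hydrogen. Beyond it come C9 and C2, also with hydrogens.

Now the product, `FC(F)(F)OC1=C[CH:2]=[CH:9][C@@H:10]([CH2:4][CH:3]=[CH2:1])[C:6]1=[O:8]`. C10 holds the allyl chain through C4. C10-C4 forms. O8-C1 breaks. C6-O8 rises to a double bond, a ketone. C1-C3 rises to a double bond, and C3-C4 drops to a single bond, so the allyl group arrives turned end for end. C10 is now a saturated stereocentre, with the ring drawn as a cyclohexadienone. The trifluoromethoxy group stays where it was, on the carbon next to C6.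

I count the atoms that take part in the exchange: O8, C1, C3, C4, C10, C6. At the saddle point these six form a ring, and its shape is a boat. C9 and C2 lie outside that ring, yet the bond between them changes too.

Next I need an energy convention, and I fix it once: what follows is electronic energy at B3LYP-D3(BJ)/def2-SVP in the gas phase wherever nothing else is named, with each barrier counted from the reactant at its lowest located minimum. The saddle point and both minima were optimised there. Every other level is a single point on those structures.

My questions are plain. What does each other level do to the barrier of this one step? How high is the barrier at each?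

I take the shifts in turn, starting with the same functional in another basis set. The calculation finds that going from B3LYP-D3(BJ)/def2-SVP to B3LYP-D3(BJ)/6-31G(d)//B3LYP-D3(BJ)/def2-SVP, in electronic energy in the gas phase, lowers the barrier, counted from the reactant at its lowest located minimum, by 1.6 kcal/mol. I move on to the next level. Here going from B3LYP-D3(BJ)/def2-SVP to M06-2X/6-311+G(d,p)//B3LYP-D3(BJ)/def2-SVP, in electronic energy in the gas phase, raises the barrier, counted from the reactant at its lowest located minimum, by 7.1 kcal/mol. One level remains. For it, going from B3LYP-D3(BJ)/def2-SVP to ωB97X-D/def2-TZVP//B3LYP-D3(BJ)/def2-SVP, in electronic energy in the gas phase, raises the barrier, counted from the reactant at its lowest located minimum, by 7.4 kcal/mol.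

Now the barriers themselves, in the same order. With the saddle point and the minima on both sides kept as optimised at B3LYP-D3(BJ)/def2-SVP, the barrier in electronic energy above the reactant at its lowest located minimum in the gas phase comes to 37.6 kcal/mol at B3LYP-D3(BJ)/def2-SVP, 36.1 kcal/mol at B3LYP-D3(BJ)/6-31G(d), 44.7 kcal/mol at M06-2X/6-311+G(d,p) and 45.1 kcal/mol at ωB97X-D/def2-TZVP.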